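How high is the barrier for the step drawn below?

The step, with labels on the reacting atoms, runs as follows: `c1c2c(ccc1)s[c:5](SC1=C(C(O)=O)N3[C@@H]([C@@H]([C@H](O)C)C3=O)[C@H]1C)[cH:9]2.[CH3:2]>>[C@H]1([C@@H]2N(C(C(O)=O)=C(S[C:5]3[C@H:9](c4c(cccc4)S3)[CH3:2])[C@@H]2C)C1=O)[C@@H](C)O`.

As drawn, the step is an addition of a small carbon radical to a carbon of a five-membered aromatic ring.

Which bonds change? One bond forms, C9-C2, between the methyl radical and the ring of the substrate, and no bond breaks. C5-C9 drops to a single bond in the product as drawn.

What sits on the reacting atoms? In the substrate, C9 carries one hydrogen and is bonded to C5 and to a carbon of the fused benzene ring. C5 is bonded to the ring sulfur and to the sulfur that links this ring to the rest of the molecule. In the product, C9 bears both the hydrogen and the methyl group, and C5 is drawn as the radical centre, with the two sulfurs on it.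

What are the lengths of the two bonds at the transition state? The computed structure has C9-C2 of length 2.27 Å in the transition state, beside C5-C9 measuring 1.38 Å at the transition state.

How do the two sides of the step compare? The ring bond appears as C5-C9 at 1.35 Å at the reactant end. The calculation also has C5-C9 of length 1.50 Å at the end of the path, beside C9-C2 at 1.54 Å at the path's end.

Now the energies, and for these the scale is gas-phase electronic energy, from the separate molecules. A neural network potential named OrbMol v2 provided both energies and geometries.

So how high is the climb? The step has a 5.4 kcal/mol barrier. The path was followed from one initial conformer.

And where does the step finish? The calculation puts it at a reaction energy of -29.1 kcal/mol, between the separate, relaxed molecules of both sides. The potential approximates ωB97M-V/def2-TZVPD. The energy of the separated reactants was raised by four tenths of a kcal/mol, a correction fitted to DFT on steps of this kind.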